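All four paths start from the same two molecules, `N#C[c:4]1[cH:5][cH:6]o[cH:9]1` and `c1csc([CH:2]=[O:8])c1`. One is a furan ring with a cyano group on C4; its ring oxygen is bonded to C6 and C9, the two ring carbons that take up the partner. C9 stands next to C4, and C6 stands next to C5. The other molecule is a thiophene ring carrying an aldehyde group, with the aldehyde carbon labelled C2 and its oxygen O8. In every path the carbon-oxygen double bond of the aldehyde adds across C6 and C9, and the furan oxygen ends up as a bridge between those two carbons. Two new bonds form. The old bonds change in the same way each time: C2-O8 drops to a single bond, C5-C6 and C4-C9 drop to single bonds, and C4-C5 rises to a double bond. At each transition state the reacting atoms form a ring of six atoms.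

The fork lies in which end of the aldehyde goes to which ring carbon, and in the name endo or exo. On the meta paths, C9-C2 and C6-O8 form. The thiophene-bearing C2 ends up on C9, next to C4. On the para paths, C6-C2 and C9-O8 form. C2 ends up on C6, and O8 sits on C9. Each pairing comes under both names, which makes four products: exo meta `N#CC1=C[C@H]2O[C@@H]1[C@H](c1cccs1)O2`, endo para `N#CC1=C[C@@H]2O[C@H]1O[C@@H]2c1cccs1`, endo meta `N#CC1=C[C@@H]2O[C@H]1[C@H](c1cccs1)O2` and exo para `N#CC1=C[C@H]2O[C@@H]1O[C@@H]2c1cccs1`. Three questions stay open. How far has each new bond come at each transition state? How high is each barrier? Does the pairing of the bonds, or the name endo or exo, go with a gap between barriers?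

Bond orders are Wiberg bond orders in the IAO basis, at B3LYP-D3(BJ)/def2-SVP. Take the exo meta path, where C2 joins C9 and O8 joins C6. The optimised structure has 1.90 Å for C9-C2 and 1.92 Å for C6-O8 at the transition state of the exo meta path. C9-C2 stands at 62% of its change in bond order, and C6-O8 stands at 47% of its change in bond order. Unless something else is named, an energy here is an electronic energy at ωB97M-V/def2-TZVP on geometries from B3LYP-D3(BJ)/def2-SVP in the gas phase, and a barrier is counted from the separated molecules. This path has a 29.5 kcal/mol barrier in electronic energy above the separated molecules at ωB97M-V/def2-TZVP//B3LYP-D3(BJ)/def2-SVP in the gas phase on the exo meta path.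

The endo para path joins the atoms the other way round, C2 to C6 and O8 to C9. Its saddle point has 2.10 Å for C6-C2 and 1.72 Å for C9-O8 at the transition state of the endo para path. C6-C2 stands at 50% of its change in bond order, and C9-O8 stands at 62% of its change in bond order. The calculation assigns it a 28.7 kcal/mol barrier in electronic energy above the separated molecules at ωB97M-V/def2-TZVP//B3LYP-D3(BJ)/def2-SVP in the gas phase on the endo para path.

The endo meta path forms C9-C2 and C6-O8 again. Here the optimised geometry has 1.91 Å for C9-C2 and 1.91 Å for C6-O8 at the transition state of the endo meta path. C9-C2 stands at 60% of its change in bond order, and C6-O8 stands at 47% of its change in bond order. This path shows a 28.2 kcal/mol barrier in electronic energy above the separated molecules at ωB97M-V/def2-TZVP//B3LYP-D3(BJ)/def2-SVP in the gas phase on the endo meta path.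

The exo para path again forms C6-C2 and C9-O8. Its saddle point has 2.04 Å for C6-C2 and 1.78 Å for C9-O8 at the transition state of the exo para path. C6-C2 stands at 54% of its change in bond order, and C9-O8 stands at 56% of its change in bond order. C9-O8 and C6-C2 are about equally far along at the transition state of the exo para path. This path comes to a 29.6 kcal/mol barrier in electronic energy above the separated molecules at ωB97M-V/def2-TZVP//B3LYP-D3(BJ)/def2-SVP in the gas phase on the exo para path.

How wide is the spread of the four? The barriers cover a range of 1.4 kcal/mol between the lowest and the highest value of the barrier in electronic energy above the separated molecules at ωB97M-V/def2-TZVP//B3LYP-D3(BJ)/def2-SVP in the gas phase in the series. The barrier in electronic energy above the separated molecules at ωB97M-V/def2-TZVP//B3LYP-D3(BJ)/def2-SVP in the gas phase of the endo meta path and that of the endo para path lie 0.5 kcal/mol apart, which counts as about the same. The endo meta path and the endo para path lie too close to name a winner.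

The remaining pairs come next, one at a time. Within the meta pairing, going from the exo meta path to the endo meta path lowers the barrier in electronic energy above the separated molecules at ωB97M-V/def2-TZVP//B3LYP-D3(BJ)/def2-SVP in the gas phase by 1.3 kcal/mol, from 29.5 kcal/mol to 28.2 kcal/mol. Within the para pairing, the barrier in electronic energy above the separated molecules at ωB97M-V/def2-TZVP//B3LYP-D3(BJ)/def2-SVP in the gas phase on the exo para path, 29.6 kcal/mol, and that on the endo para path, 28.7 kcal/mol, are about the same. Where pairing and name both differ, going from the exo para path to the endo meta path lowers the barrier in electronic energy above the separated molecules at ωB97M-V/def2-TZVP//B3LYP-D3(BJ)/def2-SVP in the gas phase by 1.4 kcal/mol, from 29.6 kcal/mol to 28.2 kcal/mol. The same double difference separates another two paths: the barrier in electronic energy above the separated molecules at ωB97M-V/def2-TZVP//B3LYP-D3(BJ)/def2-SVP in the gas phase on the endo para path, 28.7 kcal/mol, and that on the exo meta path, 29.5 kcal/mol, are about the same.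

Where do the saddle points lie between the two sides? The transition state is central in all four paths. How do the four products compare in energy with the two starting molecules? In rising order of the reaction energy in electronic energy between the separate, relaxed molecules of the two sides at ωB97M-V/def2-TZVP//B3LYP-D3(BJ)/def2-SVP in the gas phase: the endo meta path, 5.6 kcal/mol, and the exo meta path, 5.6 kcal/mol, and the endo para path, 5.8 kcal/mol, and the exo para path, 5.8 kcal/mol, about the same. One further pair of numbers belongs to the two endo paths. One of them is a 27.0 kcal/mol barrier in electronic energy above the separated molecules at B3LYP-D3(BJ)/def2-SVP in the gas phase on the endo meta path. The other is a 26.8 kcal/mol barrier in electronic energy above the separated molecules at B3LYP-D3(BJ)/def2-SVP in the gas phase on the endo para path.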